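`C[CH2:2][O:8][C:6](=O)[NH:9]O`

The bonds to be made and broken, C2-N9, C2-O8 and N9-C6, stand labelled in `C[CH2:2][O:8][C:6](=O)[NH:9]O>>C[CH2:2][NH:9]O.O=[C:6]=[O:8]`. A carbon-nitrogen bond forms, a carbon-nitrogen bond breaks, a carbon-oxygen bond breaks and a carbon-oxygen single bond becomes a double bond: this pattern the step shares with the other members of its class, steps that start from one molecule, all from two public data sets, all recomputed alike. Of a structure only the changing bonds, and which of them have an atom in common, decide on membership; 10 non-hydrogen atoms is the largest member's size.

C2-N9 is the bond that forms; C2-O8 and N9-C6 break, and C6-O8 rises to a double bond. The reactant is an ethyl carbamate with a hydroxyl group on its nitrogen, and its chain of reacting atoms runs from the methylene carbon C2 through the ester oxygen O8 to the carbonyl carbon C6 and on to N9. C2 carries the methyl group and two hydrogens. O8 has single bonds to C2 and C6 and no further substituent. C6 holds a double bond to the carbonyl oxygen as well as its single bonds to O8 and N9. N9 bears one hydrogen and the hydroxyl group. At the saddle point the reacting atoms C2, O8, C6 and N9 form a ring of four atoms. Two molecules result. One is carbon dioxide, in which C6 now bears two double bonds, one of them to O8. The other is a hydroxylamine, in which N9 now bears the ethyl group through C2 in place of C6.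

Electronic energies in the gas phase, barriers from the minimum at the reactant end of the path; both levels on geometries from B3LYP-D3(BJ)/def2-SVP. The barrier of this step: 55.8 kcal/mol at B3LYP-D3(BJ)/def2-SVP; 59.6 kcal/mol at ωB97M-V/def2-TZVP; the move, +3.8 kcal/mol. The class's own record, 128 steps computed alike: a median move of +1.0 kcal/mol, eight of ten from -1.4 kcal/mol to +4.9 kcal/mol: this step lies inside that span. Here the allowance outweighs the class's median move, +1.0 kcal/mol; the barrier at ωB97M-V/def2-TZVP of a next step computed alike is estimated by its barrier at B3LYP-D3(BJ)/def2-SVP with the class's median added, give or take 3.9 kcal/mol: it held in eight of ten or more of these steps. This step's own barriers, 55.8 kcal/mol at B3LYP-D3(BJ)/def2-SVP and 59.6 kcal/mol at ωB97M-V/def2-TZVP, differ by 3.8 kcal/mol; once the median is added the distance is 2.8 kcal/mol (the sum: 56.8 kcal/mol): within the allowance. The 128 steps counted include this step.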